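I have this step in my notes, `Cl[C:2]1=[C:5](c2ccncc2)[CH2:4][C:9](=[O:1])[CH2:3]1>>[O+:1]#[C-:9].Cl[C:2](=[CH2:3])[C:5](c1ccncc1)=[CH2:4]`: what happens to the ring on the way, and how high is the barrier?

Start with the groups on the ring of `[O:1]=[C:9]1[CH2:3][C:2](Cl)=[C:5](c2ccncc2)[CH2:4]1`. The ring has five atoms. C2 carries the chlorine and C5 carries the pyridyl ring, and a double bond joins C2 to C5. The pyridyl ring is attached through the carbon opposite its nitrogen. Next to these two atoms stand two methylene groups, C3 bonded to C2 and C4 bonded to C5, each with two hydrogens. Both methylene carbons are bonded to C9, the carbonyl carbon, which carries O1 and no hydrogen. C3 and C4 therefore meet in two ways: through C2 and C5 on one side, and through C9 on the other.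

Now look across the arrow. Two species stand on the right. One is carbon monoxide, `[C-:9]#[O+:1]`, made of C9 and O1, which stay bonded and are drawn with a triple bond. The other is `[CH2:3]=[C:2](Cl)[C:5](=[CH2:4])c1ccncc1`, an open chain of C3, C2, C5 and C4, with the chlorine on C2 and the pyridyl ring on C5. Reading the change bond by bond, C3-C9 breaks and C4-C9 breaks. C3-C2 rises to a double bond, C5-C4 rises to a double bond, and C2-C5 drops to a single bond. No two atoms that stood apart on the left are joined on the right.

As drawn, from left to right, this step is a cheletropic loss of carbon monoxide from a cyclic ketone to a diene.

What would one expect from the structures alone? The forecaster judged the step to be allowed as a concerted process under heat, and it expected a single transition state. The forecaster reasoned that the sequence of the two breaking bonds would depend on which partial allyl fragment was better stabilised. If C3-C9 stretched first, the allylic unit over C3, C2 and C5 would carry the pyridyl ring at a terminus, where an aryl group should delocalise best. If C4-C9 stretched first, the pyridyl ring would sit at the central position and should help less, while the chlorine at a terminus would give only weak stabilisation. The forecaster concluded that C3-C9 should change before C4-C9. It expected a central transition state with both breaking bonds extended. The forecaster reasoned that the strong bonds to the carbonyl carbon would have to break before the pi system of the diene had developed. It thought that conjugation with the pyridyl ring and the chlorine should ease the barrier somewhat.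

Now to the calculation. For all that comes, energies are given in electronic energy at B3LYP-D3(BJ)/def2-SVP in the gas phase, unless something else is named, and a barrier is counted from the minimum at the reactant end of the path. Charges are IAO charges and bond orders are Wiberg bond orders in the IAO basis.

Keep your eye on the two bonds that tie C9 to the ring, each drawn as a single bond on the left. At 24% of the stretch of the path in which the bonds change the electronic energy at B3LYP-D3(BJ)/def2-SVP in the gas phase is 38.0 kcal/mol above the minimum at the reactant end of the path, with C3-C9 at 1.86 Å (bond order 0.74), C4-C9 at 1.74 Å (0.82).

Where on that stretch does the saddle point lie? The transition state lies at 53% of the stretch of the path in which the bonds change. The blind forecast that the transition state would be central holds: judged by how far the bond changes have come, the transition state is central.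

How high is it? The calculation gives a barrier of 56.2 kcal/mol in electronic energy above the minimum at the reactant end of the path at B3LYP-D3(BJ)/def2-SVP in the gas phase. Right beside it stands a barrier of 56.9 kcal/mol in electronic energy above the minimum at the reactant end of the path at ωB97M-V/def2-TZVP//B3LYP-D3(BJ)/def2-SVP in the gas phase. The blind forecast of 48.0 kcal/mol for the barrier in electronic energy above the minimum at the reactant end of the path at B3LYP-D3(BJ)/def2-SVP in the gas phase came out 8.2 kcal/mol too low.

Do the two bonds change together, or one after the other? Take each bond in turn and ask where it is half changed. C3-C9 is half changed at 46% of the stretch of the path in which the bonds change, and C4-C9 is half changed at 49% of that stretch. At the saddle point itself, C3-C9 and C4-C9 are about equally far along at the transition state. The blind forecast that C3-C9 would change before C4-C9 along the path stays open: the calculation does not settle it.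

On the form of the whole path, the forecast that the path would run in one stage holds: the path runs in one stage.

Now return to the two bonds that tied C9 to the ring, and read their lengths and bond orders once more. At 100% of the stretch of the path in which the bonds change the electronic energy at B3LYP-D3(BJ)/def2-SVP in the gas phase is 39.6 kcal/mol above the minimum at the reactant end of the path, with C3-C9 at 2.71 Å (bond order 0.05), C4-C9 at 2.66 Å (0.06).

The point at 100% of that stretch is not the path's end: its energy stands 9.1 kcal/mol above the minimum at the product end of the path.

The computed step has a reaction energy in electronic energy between the minima at the two ends of the path at B3LYP-D3(BJ)/def2-SVP in the gas phase that comes to 30.5 kcal/mol. On the same geometries the more reliable ωB97M-V/def2-TZVP gives this step a reaction energy of +24.6 kcal/mol.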